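The formyl member: `C[C@H:5]1[CH:1]=[C:3](C=O)[CH2:9][C:2]1=[O:7]>>C/[CH:5]=[CH:1]/[C:3](C=O)=[CH2:9].[C-:2]#[O+:7]`. The 4-methoxyphenyl member: `COc1ccc([C:3]2=[CH:1][C@H:5](C)[C:2](=[O:7])[CH2:9]2)cc1>>COc1ccc([C:3](/[CH:1]=[CH:5]/C)=[CH2:9])cc1.[C-:2]#[O+:7]`. Taken from left to right as drawn, the one reaction is a cheletropic loss of carbon monoxide from a cyclic ketone to a diene and so is the other.

One group changes between the two structures: C3 carries a formyl group in the formyl member and a 4-methoxyphenyl group in the 4-methoxyphenyl member. The formyl group is bonded through its carbon, the 4-methoxyphenyl group through the phenyl ring carbon para to the methoxy group.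

Each left-hand side is one molecule, a five-membered ring ketone. Going round the ring: C2, C5, C1, C3, C9, then back to C2. O7 is the carbonyl oxygen on C2, C5 bears a methyl group, and C1-C3 is the ring's double bond.

Each right-hand side is two molecules, an open-chain diene and carbon monoxide. The diene chain runs C5, C1, C3, C9; C2 and O7 make up the carbon monoxide, with a formal minus charge on C2 and a formal plus charge on O7.

For both members, C5-C2 and C9-C2 break, so the ring opens. The right-hand side has no bond between atoms that are unbonded on the left-hand side. C5-C1 and C3-C9 rise to double bonds, and C1-C3 drops to a single bond. C2-O7 is drawn double on the left-hand side and triple on the right-hand side.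

So the changed group sits directly on an atom whose bonds change, on both sides. On the left-hand side, C9 stands between C3 and C2. On the right-hand side, C3 is an inner carbon of the diene, bonded to C1 and C9.

Right-hand side less left-hand side, taken between the separate, relaxed molecules of the two sides: that is either member's reaction energy; two reaction energies within 1.0 kcal/mol of each other are too close to call; otherwise the more negative one is named as the lower; the same structures, those optimised at B3LYP-D3(BJ)/def2-SVP, are used at both levels; neither the kind of energy nor the medium changes: each number is an electronic reaction energy in the gas phase.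

The formyl member has a reaction energy of 28.5 kcal/mol at B3LYP-D3(BJ)/def2-SVP, the 4-methoxyphenyl member one of 30.8 kcal/mol: a difference of 2.3 kcal/mol, and the formyl member lies lower.

Taken at B3LYP-D3(BJ)/def2-TZVP, the reaction energy is 22.8 kcal/mol in the formyl member's case and 24.0 kcal/mol in the 4-methoxyphenyl member's; the formyl member's reaction energy is the lower of the two, by 1.2 kcal/mol.

The 4-methoxyphenyl member's reaction energy less the formyl member's equals the energy of an exchange on paper, in which the 4-methoxyphenyl member's reaction runs forwards and the formyl member's backwards.

The shifts from B3LYP-D3(BJ)/def2-SVP to B3LYP-D3(BJ)/def2-TZVP are -5.7 kcal/mol (the formyl member) and -6.8 kcal/mol (the 4-methoxyphenyl member); the difference between the two changes by 1.1 kcal/mol, from +2.3 kcal/mol to +1.2 kcal/mol.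

The count for this class covers 320 pairs built from 264 reactions: signs aside, the median is 6.2 kcal/mol for a reaction energy's shift and 0.3 kcal/mol for a difference's change, and 0.7 kcal/mol bounds the change in eight pairs out of ten; a lower member is named at B3LYP-D3(BJ)/def2-SVP in 192 pairs; at B3LYP-D3(BJ)/def2-TZVP that member stays lower in 162, gives way in 1, and the call is too close in 29; this pair was itself counted.

On a further pair from this class, estimate the difference at B3LYP-D3(BJ)/def2-TZVP by the one at B3LYP-D3(BJ)/def2-SVP; eight times out of ten the two lie within 0.7 kcal/mol; in 162 of the 192 ranked pairs the lower member stays the same; single reaction energies are shifted at least twice as much, 6.2 kcal/mol against 0.3 kcal/mol in the median; the counts compare one setting with the other and give no verdict on either level.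

This pair: a change of 1.1 kcal/mol in the difference, outside the 0.7 kcal/mol that covers eight pairs in ten; the ranking is the same both times: the formyl member lies lower at B3LYP-D3(BJ)/def2-SVP and at B3LYP-D3(BJ)/def2-TZVP.

How often such an estimate holds was counted on some computed cases of the class; for further cases it may hold less often.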